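What exactly happens to the four-membered ring in this step, and what margin do I keep on a number for the next step of its kind?

Take the groups on the reacting atoms in `CC[C@:4]1(C2CCCC2)[CH2:7][C:5](=O)[O:9]1>>CC[C:4](C1CCCC1)=[O:9].O=[C:5]=[CH2:7]` one at a time. C4 carries an ethyl group and a cyclopentyl group, and it is drawn as a stereocentre. C7 is a methylene carbon between C4 and C5. C5 bears a carbonyl oxygen, and O9 bridges C5 and C4. As drawn, from left to right, this step is a [2+2] cycloreversion of a beta-lactone to a ketene and a carbonyl compound.

The reactant `CC[C@:4]1(C2CCCC2)[CH2:7][C:5](=O)[O:9]1` is one molecule, and two ring bonds that share no atom break: C7-C4 and O9-C5. No new pair of atoms is joined on the product side, where two molecules stand. The ketone `CC[C:4](=[O:9])C1CCCC1` has C4 as its carbonyl carbon: C4-O9 rises to a double bond, and C4 carries no stereo mark there. The ketene `[CH2:7]=[C:5]=O` has C5 as its central carbon, with C7 as its methylene end and the carbonyl oxygen of the lactone on the other side: C7-C5 rises to a double bond.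

Each reaction energy is taken between the separate, relaxed molecules of the two sides; the comparison is of electronic energies in the gas phase; one set of geometries, optimised at B3LYP-D3(BJ)/def2-SVP, serves both levels. For this step the calculation gives a reaction energy of 26.9 kcal/mol at M06-2X/def2-TZVP and of 28.4 kcal/mol at ωB97M-V/def2-TZVP, a shift of +1.5 kcal/mol. Among the 167 steps counted for this class, the median shift is +1.6 kcal/mol and eight of ten fall between +1.0 kcal/mol and +2.1 kcal/mol; this step, one of those counted, lies inside that span. For a further step in this class, add 1.6 kcal/mol to the value at M06-2X/def2-TZVP, and the result estimates its reaction energy at ωB97M-V/def2-TZVP, with a margin of 0.6 kcal/mol, that span's farthest reach from its median; that margin is on the change of level alone. On this step: 26.9 kcal/mol plus 1.6 kcal/mol gives 28.5 kcal/mol, against 28.4 kcal/mol at ωB97M-V/def2-TZVP; 0.1 kcal/mol apart, inside the margin.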